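The forecaster judged the direction of this step unfavorable at the first look at the two structures. Partner A is `[CH2:3]=[CH:5]C`, which bears H3, C3, C5 and H5, and partner B is `N/[C:6](O)=[C:9](\N)O`, which bears C6 and C9. Two hydrogens travel across the pair: H3 leaves C3 for C6, and H5 leaves C5 for C9, through a ring of six atoms at the transition state. C5-C3 rises to a triple bond and C9-C6 drops to a single bond, while C5 keeps its methyl group and C6 and C9 each keep one amino and one hydroxy group.

The forecaster reasoned that stripping two hydrogens from an alkene should cost a great deal, because the second pi bond of a triple bond would be weaker than the first pi bond of the alkene. It reasoned that partner B should take up hydrogen poorly, because two amino and two hydroxy groups would stabilize its carbon-carbon double bond through donation. The forecaster expected the amino groups to raise the energy of the developing tetrahedral centers at the transition state. The forecaster concluded that the step should be strongly endothermic and that the barrier should be very high. The forecaster inferred that such a step should have a late transition state resembling the products. The breaking C5-H5 bond should be markedly stretched there, and the forming H5-C9 bond should be fairly short.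

The energies come next, and energies are given in electronic energy at B3LYP-D3(BJ)/def2-SVP in the gas phase, unless something else is named, and a barrier is counted from the separated molecules. For the whole change, the calculation arrives at a reaction energy in electronic energy between the separate, relaxed molecules of the two sides at B3LYP-D3(BJ)/def2-SVP in the gas phase that comes to 15.0 kcal/mol. The path has a single stage. The calculation places at its summit a 60.8 kcal/mol barrier in electronic energy above the separated molecules at B3LYP-D3(BJ)/def2-SVP in the gas phase. The blind forecast of 62.0 kcal/mol for the barrier in electronic energy above the separated molecules at B3LYP-D3(BJ)/def2-SVP in the gas phase was 1.2 kcal/mol too high, which counts as a hit.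

Turning to the two partners at that point, the electronic distortion energy of partner A at B3LYP-D3(BJ)/def2-SVP in the gas phase, 65.1 kcal/mol, is larger than that of partner B, 27.8 kcal/mol. Set against this distortion stands an electronic interaction energy of -32.0 kcal/mol between the two distorted partners at the transition state at B3LYP-D3(BJ)/def2-SVP in the gas phase. The frontier orbitals of the separated partners come next: the gap from the HOMO of partner B to the LUMO of partner A, 5.2 eV, is smaller than the gap from the HOMO of partner A to the LUMO of partner B, 8.3 eV.

Before the geometry, one definition: by bond order is meant the Wiberg bond order in the IAO basis, by charge the IAO charge. On that footing, partner A has given up 0.10 e of charge at the transition state, and partner B has taken up 0.10 e of charge at the transition state.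

The bonds around H5 are the ones at issue. On C5, the optimised structure has C5-H5 measuring 1.10 Å at the reactant end of the path and then C5-H5 measuring 1.45 Å at the transition state. The forecast of 1.48 Å for C5-H5 was 0.03 Å too long, which counts as a hit. On the receiving carbon, the path has H5-C9 measuring 1.11 Å at the product end of the path and then H5-C9 measuring 1.29 Å at the transition state. The forecast of 1.32 Å for H5-C9 was 0.03 Å too long, which counts as a hit. The other hydrogen, H3, stands between its two carbons with C3-H3 measuring 1.34 Å and H3-C6 measuring 1.38 Å.

How far has each bond come? The hydrogen H5 has a C5-H5 bond order of 0.37 and an H5-C9 bond order of 0.55. H3 has a C3-H3 bond order of 0.48 and an H3-C6 bond order of 0.45. Between the heavy atoms stand a C5-C3 bond order of 2.29 and a C9-C6 bond order of 1.14. In terms of progress, C5-H5 has covered 60% of the way to its product bond order, and H5-C9 has covered 60% of the way to its product bond order. For H3, C3-H3 has covered 49% of the way to its product bond order, and H3-C6 has covered 48% of the way to its product bond order. On average the four forming and breaking bonds stand at 54% of their change in bond order. The blind forecast that the transition state would be late does not hold: the transition state is central.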